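`n1c(nc(cc1N1C[CH2:8][N:6]([C:1](=[O:3])[CH:7]=[CH2:4])[CH2:2]CC1)NCCC(=O)[OH:5])-c1ncccc1`

This molecule is built on a central pyrimidine ring that bears a pyridine ring and a diazepane ring. The pyridine ring is joined carbon to carbon at the pyrimidine position between the ring nitrogens, through the carbon next to the pyridine nitrogen. The diazepane ring is joined to a pyrimidine carbon through one of its nitrogens, and a further pyrimidine carbon carries a secondary amine whose ethylene chain ends in a carboxylic acid, with H5 on the acid hydroxyl. The structure is `n1c(nc(cc1N1C[CH2:8][N:6]([C:1](=[O:3])[CH:7]=[CH2:4])[CH2:2]CC1)NCCC(=O)[OH:5])-c1ncccc1`. The other diazepane nitrogen, N6, bears an acryloyl group, in which C1 holds the oxygen O3 and the vinyl group C7-C4. N6 sits between the methylene carbons C8 and C2, with C8 on the ethylene bridge of the ring and C2 on its propylene bridge. The moving part is the bond C1-N6, about which the acryloyl group turns against the diazepane ring. The motion is a turn around the carbon-nitrogen bond in a tertiary amide. Start and end are drawn alike, and no bond forms or breaks along the path. The neural network potential OrbMol v2 supplied both energies and geometries.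

A blind forecast came first, written with a note on the starting form, the drawing and the kind of step in hand, and with no number. The forecaster took the cost of the turn to be the lost overlap between the nitrogen lone pair and the carbonyl, with that lone pair lying roughly perpendicular to the carbonyl pi system at the transition state and the nitrogen pyramidalising there. The vinyl group on C1, with a conjugation of its own, was thought to make the carbonyl a poorer acceptor for nitrogen and to bring the barrier down a little from that of a saturated amide. With nothing around the isolated molecule to stabilise the polar planar form, and with the flexible diazepane ring adding mild strain to that form, the forecaster settled on a moderate barrier rather than a high one. Both ring carbons flanking N6 were methylene groups, and the two rotamers therefore seemed almost equivalent, apart from ring puckering and the contact of the vinyl group with one methylene or the other. The forecaster leaned slightly uphill for the end, the start being the reference minimum. The acid chain and the pyridyl-pyrimidine part were dismissed as remote, and the axis was pictured as lengthening at the transition state as the partial double bond was lost.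

Barriers start from the first minimum, as gas-phase electronic energy. The computation returns a barrier of 24.5 kcal/mol. The barrier rests on a single starting conformer. The guess for the barrier, 15.5 kcal/mol, lay 9.0 kcal/mol too low. The second minimum sits 6.0 kcal/mol above the first. On end minus start the forecaster named 0.2 kcal/mol, which is 5.8 kcal/mol too low. A return barrier of 18.5 kcal/mol completes the energy profile.

C1-N6 is 1.43 Å at the saddle, against 1.36 Å before the turn and 1.36 Å after the turn. The guess of 1.45 Å for the axis at the saddle point turned out 0.02 Å too long. C1-O3 reads 1.21 Å in the transition structure, against 1.23 Å before the turn and 1.22 Å after the turn. The angle sum at N6 goes from 360° before the turn to about 350° at the saddle and to 360° after the turn. C8 and C2 trade places: C8 is on the side of O3 before the turn, C2 after the turn. The torsion O3-C1-N6-C2 runs from about -175° through 67° at the transition state to about 5°. Before the turn the dihedral angle O3-C1-N6-C8 is about 10°, at the transition state -77°, after the turn about -165°. At the transition state C8 and C2 straddle the carbonyl plane and lean toward O3.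

The forecast set the acid chain aside, and its hydroxyl hydrogen enters the account here. At the transition state the contact H5···O3 stands at 2.0 Å; it is 1.7 Å before the turn and 4.4 Å after the turn. At the saddle point C1-C7 comes to 1.49 Å; it is 1.49 Å before the turn and 1.50 Å after the turn. OrbMol v2 approximates ωB97M-V with def2-TZVPD. A turn about C7-C1 comes with the motion. The twist about C7-C1 (zero when flat) goes from about 15° before the turn to about 5° at the saddle and to about 30° after the turn. Only one of the two ways over the top was computed.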